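`O=[C:5]=[CH:3]Cl.O=[N+]([O-])c1cccc([CH:6]=[O:4])c1`

What sits on the atoms that react? One reactant is a ketene: its terminal carbon C3 bears a chlorine atom and a hydrogen and is double-bonded to C5, and C5 carries a doubly bonded oxygen as its only other partner. The other reactant is an aldehyde: its carbon C6 bears a hydrogen and a benzene ring and is double-bonded to O4. That benzene ring carries a nitro group in the meta position relative to C6.

The reaction as drawn is `O=[C:5]=[CH:3]Cl.O=[N+]([O-])c1cccc([CH:6]=[O:4])c1>>O=[N+]([O-])c1cccc([C@@H:6]2[C@H:3](Cl)[C:5](=O)[O:4]2)c1`. As drawn, from left to right, this step is a [2+2] cycloaddition of a ketene with a carbonyl compound to a beta-lactone.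

Which bonds change between these atoms? Two bonds form. C3-C6 joins the chlorine-bearing carbon of the ketene to the aldehyde carbon, and C5-O4 joins the central carbon of the ketene to the aldehyde oxygen. The two double bonds between these same atoms change as well: C3-C5 drops to a single bond, and C6-O4 drops to a single bond.

Which parts of the molecules stand outside these changes? The nitro group and the benzene ring appear unchanged on both sides of the arrow, and the oxygen doubly bonded to C5 is present on both sides too.

What is new in the product? A four-membered ring of C3, C5, O4 and C6 is closed by the two new bonds. C5 is now the carbonyl carbon of that ring. C3 bears the chlorine and a hydrogen, C6 bears a hydrogen and the nitro-substituted benzene ring, and each of these two carbons is drawn as a stereocentre with a defined configuration.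

Gas phase, electronic energies, barriers from the separated molecules; the geometries come from B3LYP-D3(BJ)/def2-SVP. This step's barrier is 19.0 kcal/mol at M06-2X/def2-TZVP and 18.8 kcal/mol at ωB97M-V/def2-TZVP: it moves by -0.2 kcal/mol. In its class, 357 steps computed alike, the same change comes to -0.9 kcal/mol in the median and to between -1.3 kcal/mol and 0.0 kcal/mol in eight of ten: this step lies inside that span. Add the class's median to a barrier at M06-2X/def2-TZVP: in eight of ten or more of these steps the sum lay within 0.9 kcal/mol of the barrier at ωB97M-V/def2-TZVP; on a next step of the class allow for as much. On this step itself 19.0 kcal/mol with the median added gives 18.1 kcal/mol, 0.7 kcal/mol from the 18.8 kcal/mol at ωB97M-V/def2-TZVP: within that allowance.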